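In `c1c([c:5]c(OC[CH:1]=[CH2:8])c([C@]2(C(NC(N2)=O)=O)C)c1)OC>>O=C1N[C@@](C(N1)=O)(C)c1ccc([c:5]2[C@H:1](COc21)[CH2:8])OC`, the one bond to be made is C1-C5, and the drawing shows none to be broken. C5 is the aromatic ring carbon that bears the unpaired electron in the reactant; its two ring neighbours carry the methoxy group and the allyloxy oxygen. C1 is the inner carbon of the allyl double bond, and C8 is its terminal methylene carbon. C8-C1 becomes single in the product, where C1 belongs to the new ring and C8, a methylene end outside that ring, bears the unpaired electron. The aromatic carbon that carries the ring holding the methyl group and two carbonyl groups stands two ring bonds from C5. The reaction is a five-membered ring closure by an aryl radical onto an allyl group.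

How close are C1 and C5 in the transition structure, and how long is the bond between C8 and C1 there? The allyl double bond appears as C8-C1 at 1.32 Å at the reactant end. The calculation finds a C1-C5 separation of 2.35 Å at the saddle point and C8-C1 at 1.34 Å at the saddle. The new ring appears with a C1-C5 length of 1.52 Å at the end of the path and C8-C1 at 1.48 Å in the path's last minimum.

What does the closure cost, and where does the step finish in energy? For the energies, the zero is the starting minimum, with gas-phase free energy (low modes after Grimme, 1 atm and 298 K). A neural network potential named OrbMol v2 supplied energies and geometries. Closure of the ring comes with a barrier of 2.1 kcal/mol. For the step as a whole, the calculation reports a reaction energy that comes to -35.5 kcal/mol between the path's two minima. A single initial conformer lies behind the barrier. The potential was trained to match ωB97M-V in def2-TZVPD.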